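`COc1cccc(O[C@]23CCC[C@H](C2)C[C:4](=[O:1])C3)c1.[MnH:5]<-1<-2(<-[C-]#[O+])(<-[NH:3](CC[P:8]2(C(C)C)C(C)C)CC[P:6]1(C(C)C)C(C)C)<-[C-]#[O+]`

The organic partner is a ketone: its carbonyl group, C4 double-bonded to O1, lies in a bridged carbon ring system, and a bridgehead carbon of that system carries an ether oxygen leading to a methoxyphenyl group. C4 has a methylene group of the ring on each side, and in the drawn product it is a stereocentre. The other partner is a manganese hydride, and the pair meet at the carbonyl group. The step is drawn as follows.

`COc1cccc(O[C@]23CCC[C@H](C2)C[C:4](=[O:1])C3)c1.[MnH:5]<-1<-2(<-[C-]#[O+])(<-[NH:3](CC[P:8]2(C(C)C)C(C)C)CC[P:6]1(C(C)C)C(C)C)<-[C-]#[O+]>>COc1cccc(O[C@]23CCC[C@H](C2)C[C@H:4]([O-:1])C3)c1.[Mn+:5]<-1<-2(<-[C-]#[O+])(<-[NH:3](CC[P:8]1(C(C)C)C(C)C)CC[P:6]2(C(C)C)C(C)C)<-[C-]#[O+]`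

The step is the shift of a hydride from a pincer complex of manganese to a carbonyl group, as far as the ion pair. In the drawing C4-H5 forms while Mn5-H5 breaks. Both geometries and energies are those of the neural network potential OrbMol v2. At the start Mn5 bears two carbon monoxide ligands and an amine pincer with two diisopropylphosphino arms. H5 completes the set of atoms on Mn5, and N3 carries H3, the hydrogen of the amine. In the drawn product O1 carries a negative charge and Mn5 a positive one, while H3 stays on N3, and P6, P8 and both carbon monoxide ligands stay on the metal. The methoxyphenyl ether takes no part in the change.

The drawing leaves several matters open. How do the partners lie before the hydrogen moves? How far has H5 travelled between Mn5 and C4 in the transition state? Does H3 already take part there, and does the pincer keep its hold on the metal? Where do the charged partners stay once H5 has crossed? What does the crossing cost in energy?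

At the start the two drawn molecules lie together as a single complex. All three points were calculated with paired spins, as a singlet. Bond lengths at the start and the end are left out, as too few were checked. At the top of the barrier C4-H5 stands at 1.64 Å, and Mn5-H5 reads 1.71 Å at the top of the barrier. O1-C4 measures 1.25 Å at the top of the barrier. O1···H3 is 1.99 Å at the top of the barrier, and at the top of the barrier N3-H3 comes to 1.02 Å. Mn5-P6 is 2.31 Å at the top of the barrier, and at the top of the barrier Mn5-P8 is 2.29 Å. Mn5-N3 is 2.16 Å at the top of the barrier. The step ends at an ion pair, in which O1 is held by H3 on N3. At the end H5 still bridges to Mn5, a contact that is not drawn.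

The energies come last. OrbMol v2 was fitted to ωB97M-V/def2-TZVPD, and a small network taught at that level on like steps corrected the electronic energies. The electronic energies contain no zero-point energy, and a hydrogen moves in this step. Counting starts at the starting minimum, in gas-phase electronic energy. The step requires a climb of 18.3 kcal/mol to the saddle point. One arrangement and conformer of the partners was followed, and a lower one is not ruled out. The end lies 15.0 kcal/mol above the start. The final form faces 3.3 kcal/mol for the reverse step.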